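Let us start with what is drawn. The reactant `OCC1C[O:5][CH2:1]1` is a four-membered ring with one oxygen in it, O5. C1 is a methylene carbon of that ring: on one side it is bonded to O5, on the other to the ring carbon that bears the hydroxymethyl group. The two hydrogens on C1 are H1a and H1b. On the product side we have two species, `[H][H]` and `OC[C@H]1C[O+:5]=[C-:1]1`. Both hydrogens have gone from the same carbon, and they have gone as one molecule.

Let us go through the bonds. C1-H1a breaks. C1-H1b breaks. H1a-H1b forms. The carbon that remains has two neighbours, and the drawing gives it a formal negative charge next to a formal positive charge on O5, with O5-C1 drawn so that it rises to a double bond. The hydroxymethyl group and the other ring methylene are drawn the same on both sides of the arrow. At the saddle point the reacting atoms C1, H1a and H1b form a ring of three atoms.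

Now we need an energy, and with it a convention: barriers are counted from the minimum at the reactant end of the path; unless something else is named they are given in electronic energy, in the gas phase, at B3LYP-D3(BJ)/def2-SVP. The saddle point and the minima on both sides were all optimised there, and every other level is a single point on those geometries.

What do we want to know? How high is the climb at the geometry's own level? What does each of the other levels give for the same climb? How much does the number move from one level to the next, and which way?

For the home level, the calculation gives an 86.8 kcal/mol barrier in electronic energy above the minimum at the reactant end of the path at B3LYP-D3(BJ)/def2-SVP in the gas phase. We take the others functional by functional. With the same functional and the dispersion term left off, we get an 87.3 kcal/mol barrier in electronic energy above the minimum at the reactant end of the path at B3LYP/def2-SVP//B3LYP-D3(BJ)/def2-SVP in the gas phase. Next on the board comes a 93.4 kcal/mol barrier in electronic energy above the minimum at the reactant end of the path at M06-2X/def2-TZVP//B3LYP-D3(BJ)/def2-SVP in the gas phase. The third single point gives a 90.5 kcal/mol barrier in electronic energy above the minimum at the reactant end of the path at ωB97M-V/def2-TZVP//B3LYP-D3(BJ)/def2-SVP in the gas phase.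

The reaction energies get their own corner of the board. At the home level the calculation gives a reaction energy of 75.0 kcal/mol in electronic energy between the minima at the two ends of the path at B3LYP-D3(BJ)/def2-SVP in the gas phase. In the same order as before, we then write a reaction energy of 74.1 kcal/mol in electronic energy between the minima at the two ends of the path at B3LYP/def2-SVP//B3LYP-D3(BJ)/def2-SVP in the gas phase. Then follows a reaction energy of 74.5 kcal/mol in electronic energy between the minima at the two ends of the path at M06-2X/def2-TZVP//B3LYP-D3(BJ)/def2-SVP in the gas phase. The final entry is a reaction energy of 72.3 kcal/mol in electronic energy between the minima at the two ends of the path at ωB97M-V/def2-TZVP//B3LYP-D3(BJ)/def2-SVP in the gas phase.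

Now the shifts of the barrier against the home level, in that same order. According to the calculation, at B3LYP-D3(BJ)/def2-SVP, in electronic energy, the D3(BJ) dispersion term moves the barrier, counted from the minimum at the reactant end of the path, by 0.5 kcal/mol, which counts as about the same. For the next functional, going from B3LYP-D3(BJ)/def2-SVP to M06-2X/def2-TZVP//B3LYP-D3(BJ)/def2-SVP, in electronic energy in the gas phase, raises the barrier, counted from the minimum at the reactant end of the path, by 6.6 kcal/mol. And for the remaining one, going from B3LYP-D3(BJ)/def2-SVP to ωB97M-V/def2-TZVP//B3LYP-D3(BJ)/def2-SVP, in electronic energy in the gas phase, raises the barrier, counted from the minimum at the reactant end of the path, by 3.7 kcal/mol.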